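At the reactant end of the path, take the drawing at its word and nothing more. The labelled reaction is `COC(=O)[C:4]1=[C:5](c2ccoc2)[N:6](C)[C:8](=[O:1])[C:9]1=[O:2]>>COC(=O)[C:4](/[C:5](c1ccoc1)=[N:6]/C)=[C:9]=[O:2].[C-:8]#[O+:1]`. The step drawn here, read from left to right, is a loss of carbon monoxide from a pyrrole-2,3-dione to an imidoylketene.

Count the ring on the left: C4, C5, N6, C8 and C9 make five atoms. C4 bears the ester group, C5 bears the furan ring and N6 bears a methyl group, while C8 and C9 each carry a carbonyl oxygen, O1 on C8 and O2 on C9. C4 and C5 share the ring's double bond. C8 stands between N6 and C9, and those two ring bonds are its only ties to the rest of the molecule.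

What must change on the way to the right-hand side? N6-C8 breaks and C8-C9 breaks, and C8 leaves with O1 as carbon monoxide. O1 stays on C8 on both sides of the arrow. The ring is gone and an open chain remains. In that chain N6-C5 rises to a double bond, C9-C4 rises to a double bond, and C4-C5 drops to a single bond; in the carbon monoxide, C8-O1 rises to a triple bond. C9 keeps O2, and N6 keeps its methyl group.

Heights and distances must come from the calculation. What follows is electronic energy at B3LYP-D3(BJ)/def2-SVP in the gas phase wherever nothing else is named, with each barrier counted from the minimum at the reactant end of the path. For the bonds, the charges are IAO charges and the bond orders are of Wiberg's kind, in the IAO basis.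

Take C8 and its two ring bonds. How long are N6-C8 and C8-C9 partway up the climb, and how much bond order remains in each? 25% into the stretch of the path in which the bonds change, the electronic energy at B3LYP-D3(BJ)/def2-SVP in the gas phase stands at 32.0 kcal/mol above the minimum at the reactant end of the path; N6-C8 is 1.66 Å long (bond order 0.77), C8-C9 is 1.90 Å long (0.63).

Now the saddle point itself. Where does the transition state lie? The transition state comes at 55% of the stretch of the path in which the bonds change, and judged by how far the bond changes have come, the transition state is late. The path has a single stage.

How high does the transition state stand? The calculation puts the climb at a barrier of 47.0 kcal/mol in electronic energy above the minimum at the reactant end of the path at B3LYP-D3(BJ)/def2-SVP in the gas phase. Beside it stands a barrier of 43.1 kcal/mol in electronic energy above the minimum at the reactant end of the path at ωB97M-V/def2-TZVP//B3LYP-D3(BJ)/def2-SVP in the gas phase.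

The sceptic's eye goes back to C8. Does anything still tie it to N6 and C9 past the transition state? 74% into the stretch of the path in which the bonds change, the electronic energy at B3LYP-D3(BJ)/def2-SVP in the gas phase stands at 45.5 kcal/mol above the minimum at the reactant end of the path; N6-C8 is 2.29 Å long (bond order 0.18), C8-C9 is 2.52 Å long (0.10).

The point at 74% of that stretch is not the path's end: its energy stands 7.9 kcal/mol above the minimum at the product end of the path. The calculation finds a 37.6 kcal/mol reaction energy in electronic energy between the minima at the two ends of the path at B3LYP-D3(BJ)/def2-SVP in the gas phase. B3LYP-D3(BJ)/def2-SVP puts this step's reaction energy too high: on the same geometries ωB97M-V/def2-TZVP gives +27.2 kcal/mol.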